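For the step `c1cnc(c2c1cc(NC(c1c(ccc(n1)[CH:4]=[CH2:2])-c1c(cc(C(NCC(C)(C)C)=O)cc1)C(O)=O)=O)cc2)N.C[C:5](C)C>>O=C(c1c(ccc([CH:4][CH2:2][C:5](C)(C)C)n1)-c1c(cc(C(=O)NCC(C)(C)C)cc1)C(O)=O)Nc1cc2c(c(ncc2)N)cc1`, how long is the forming bond at the saddle point, and what is the barrier?

C2 is the methylene end of a vinyl group, and C4 is bonded to a ring carbon next to the nitrogen of a pyridine ring. The other carbon next to that nitrogen bears an amide group. C5 is the central carbon of the tert-butyl radical and carries three methyl groups. C2-C5 forms, C2-C4 falls to a single bond, and the radical centre sits on C4 in the product. What happens here is an addition of a carbon radical to the unsubstituted end of a vinyl arene.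

The forecaster reasoned that the new radical on C4 would be delocalised into the pyridine ring, and it concluded that the step should be clearly exothermic with an early transition state. It expected the strongly nucleophilic radical to benefit from a polar match with the alkene, and it thought the pyridine ring and its amide group would lower the alkene's acceptor orbital. The forecaster pictured the radical lying on an aromatic surface of this large molecule, and it reasoned that some of that attraction would be lost at the vinyl terminus. It expected this loss to put the barrier somewhat above the intrinsic one. It expected a long C2-C5 bond at an early transition state, and it thought the three methyl groups should stretch that bond a little further.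

The vinyl group shows C2-C4 measuring 1.33 Å at the path's start. The optimised structure of the transition state has C2-C5 at 2.36 Å at the saddle, with C2-C4 of length 1.35 Å in the transition state. The forecast of 2.33 Å for C2-C5 proved 0.03 Å too short.

Now the energy. The zero is the complex of the two partners, with gas-phase electronic energy. The neural network potential OrbMol v2 gave the energies and coordinates. The calculation gives the addition a 5.9 kcal/mol barrier. The blind guess of 6.0 kcal/mol for the barrier was 0.1 kcal/mol too high. One conformer and arrangement of the partners was followed, and a lower one may exist.

The product has C2-C5 at 1.55 Å at the product end of the path, beside a C2-C4 length of 1.49 Å at the product end of the path. The step as a whole has a reaction energy of -26.9 kcal/mol from one end of the path to the other. The potential mimics ωB97M-V/def2-TZVPD.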